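`CC(=O)N(C)[C:10]1=[CH:6][CH:1]=[C:8](C)[CH2:4][S:2](=O)(=O)[CH2:5]1`

On the sulfur S2 of `CC(=O)N(C)[C:10]1=[CH:6][CH:1]=[C:8](C)[CH2:4][S:2](=O)(=O)[CH2:5]1` sit two oxygens, and its two neighbours in the ring are the methylene carbons C4 and C5. C4 is bonded to C8, which bears a methyl group. C5 is bonded to C10, which bears the nitrogen of an amide, and that nitrogen carries a methyl group and an acetyl group. The reaction as drawn is `CC(=O)N(C)[C:10]1=[CH:6][CH:1]=[C:8](C)[CH2:4][S:2](=O)(=O)[CH2:5]1>>CC(=O)N(C)[C:10](/[CH:6]=[CH:1]\[C:8](C)=[CH2:4])=[CH2:5].O=[S:2]=O`. The step drawn here, read from left to right, is a cheletropic loss of sulfur dioxide from a 2,7-dihydrothiepine 1,1-dioxide to a hexa-1,3,5-triene whose middle double bond is cis along the chain.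

The reactant `CC(=O)N(C)[C:10]1=[CH:6][CH:1]=[C:8](C)[CH2:4][S:2](=O)(=O)[CH2:5]1` is a seven-membered ring of six carbons and one sulfur. Its two carbon-carbon double bonds join C10 to C6 and C1 to C8, and C6 and C1 each carry one hydrogen. The right side holds two molecules. One is `[CH2:4]=[C:8](C)/[CH:1]=[CH:6]\[C:10](=[CH2:5])N(C)C(C)=O`, an open chain of six carbons running from C4 through C8, C1, C6 and C10 to C5. C4 and C5, each with two hydrogens, are the two ends of that chain. The other is `O=[S:2]=O`, sulfur dioxide, which is S2 with its two oxygens. Two bonds break, C4-S2 and C5-S2, and these are the two bonds that hold S2 in the ring. No pair of atoms that stands unbonded in the reactant is bonded in the products. The new double bonds lie between atoms already joined: C4-C8 rises to a double bond, C1-C6 rises to a double bond, and C10-C5 rises to a double bond. C8-C1 drops to a single bond, and C6-C10 drops to a single bond.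

The geometries come from B3LYP-D3(BJ)/def2-SVP and stay the same at both levels; the energies are electronic, in the gas phase; by reaction energy is meant the difference between the separate, relaxed molecules of the two sides. From B3LYP/def2-SVP to B3LYP-D3(BJ)/def2-SVP this step's reaction energy goes from 13.1 kcal/mol to 21.1 kcal/mol: the reaction energy shifts by +8.0 kcal/mol. Among the 137 steps counted for this class, the same change of level shifts the reaction energy by +8.9 kcal/mol in the median, by +8.4 kcal/mol to +9.9 kcal/mol in eight of ten; this step, one of those counted, lies under that span. For a further step of this class, add 8.9 kcal/mol to its reaction energy at B3LYP/def2-SVP to estimate the one at B3LYP-D3(BJ)/def2-SVP, allowing 1.0 kcal/mol (how far the span above reaches from its median); the margin is on the shift between the two levels alone, not on how accurate either level is. For this step the rule yields 13.1 kcal/mol plus 8.9 kcal/mol, that is 22.0 kcal/mol, where B3LYP-D3(BJ)/def2-SVP gives 21.1 kcal/mol, 0.9 kcal/mol away, inside the margin; since the margin is the span's longer side, a step beyond the end nearer the median can still lie inside it.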